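As drawn, the reaction `O[O-:4].N#Cc1ccc([CH2:7][Br:5])cc1>>N#Cc1ccc([CH2:7][O:4]O)cc1.[Br-:5]` brings an anionic oxygen to a saturated carbon. O4 carries the formal negative charge and is bonded to a second oxygen that bears a hydrogen. C7 is a methylene carbon bonded to Br5 and to a benzene ring, and a cyano group sits on the ring carbon opposite the one that bears C7. For what follows, partner A is `[O-:4]O`, which bears O4, and partner B is `N#Cc1ccc([CH2:7][Br:5])cc1`, which bears Br5 and C7. Two bonds change in this step. O4-C7 forms. C7-Br5 breaks, and Br5 leaves as bromide.

What would one anticipate from these structures alone? The forecaster reasoned that an anionic oxygen next to a second oxygen rich in lone pairs would be unusually reactive toward saturated carbon, so that the saddle point should come while the carbon-oxygen distance is still long. It reasoned that bromide, heavy and polarisable, should by then have stretched its bond to carbon clearly beyond the resting length. The forecaster judged that the breaking bond would have progressed slightly further than the forming one, since the leaving group is good and the nucleophile reactive. The forecaster thought the ring would steady the partly bonded carbon, and it thought the cyano group would cut both ways. With the anion poorly stabilised by the medium and the encounter complex as reference, the forecaster expected a barrier that is easy to cross yet plainly present.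

The optimised saddle point shows lengths of 2.43 Å for O4-C7 and 2.22 Å for C7-Br5 at the transition state, and its character as a first-order saddle point is marked by a single imaginary frequency of 232i cm-1. For reference, the path starts with C7-Br5 measuring 2.01 Å at the reactant end of the path and ends with O4-C7 measuring 1.43 Å at the product end of the path. On the oxygen side of C7, the blind forecast of 2.05 Å for O4-C7 at the transition state came out 0.38 Å too short. The forecast of 2.48 Å for C7-Br5 came out 0.26 Å too long.

How far has each bond come? A convention is needed here: the bond orders are of Wiberg's kind, in the IAO basis and the charges are IAO charges, at B3LYP-D3(BJ)/ma-def2-SVP (with p functions on hydrogen). By that measure O4-C7 stands at 16% of its change in bond order at the transition state, and C7-Br5 stands at 27% of its change in bond order. Regarding the relative advance of the two bonds, the blind forecast that C7-Br5 would be further along than O4-C7 at the transition state has the numbers leaning in its favour: they put C7-Br5 ahead, though not by enough on every measure for a firm call. As to the place of the saddle point on the path, this is an early transition state. Which partner gives electrons can be read from the fragment charges: partner A has given up 0.21 e of charge at the transition state.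

The height of the step comes next, and the convention for energies is this: barriers are counted from the complex of the two partners; the geometries were optimised in that medium too; unless something else is named they are given in electronic energy, in a conductor-like polarizable continuum model of acetonitrile, at ωB97M-V/def2-TZVP//B3LYP-D3(BJ)/ma-def2-SVP (with p functions on hydrogen). The climb amounts to a 3.6 kcal/mol barrier in electronic energy above the complex of the two partners at ωB97M-V/def2-TZVP//B3LYP-D3(BJ)/ma-def2-SVP (with p functions on hydrogen) in a conductor-like polarizable continuum model of acetonitrile. How firmly that value stands can be gauged by changing the functional: keeping the structures of the saddle point and of the minima on both sides as B3LYP-D3(BJ)/ma-def2-SVP (with p functions on hydrogen) gave them, the barrier in electronic energy above the complex of the two partners in a conductor-like polarizable continuum model of acetonitrile is 1.6 kcal/mol at B3LYP-D3(BJ)/ma-def2-SVP (with p functions on hydrogen), 3.0 kcal/mol at M06-2X/def2-TZVP, 0.6 kcal/mol at PBE0-D3(BJ)/def2-TZVP, 4.1 kcal/mol at ωB97X-D/def2-TZVP and 3.6 kcal/mol at ωB97M-V/def2-TZVP. Beyond the saddle point the calculation finds a reaction energy in electronic energy between the minima at the two ends of the path at ωB97M-V/def2-TZVP//B3LYP-D3(BJ)/ma-def2-SVP (with p functions on hydrogen) in a conductor-like polarizable continuum model of acetonitrile that comes to -48.3 kcal/mol. Concerning the height, the blind forecast of 10.5 kcal/mol for the barrier in electronic energy above the complex of the two partners at ωB97M-V/def2-TZVP//B3LYP-D3(BJ)/ma-def2-SVP (with p functions on hydrogen) in a conductor-like polarizable continuum model of acetonitrile came out 6.9 kcal/mol too high.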